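In the reaction `C/[C:8]([N:4]=[N+:6]=[N-:7])=[N:2]\c1ccc(C=O)cc1>>C[c:8]1[n:4][n:6][n:7][n:2]1-c1ccc(C=O)cc1`, C8 carries a methyl group and the azide chain, attached through N4, and a double bond joins C8 to N2. N2 carries a benzene ring with a formyl group para to that nitrogen. As drawn, from left to right, this step is an azide-tetrazole ring closure.

The reactant `C/[C:8]([N:4]=[N+:6]=[N-:7])=[N:2]\c1ccc(C=O)cc1` is an open-chain imine with one ring, the benzene ring. Its azide chain runs from N4 through N6 to N7, with a formal positive charge on the middle nitrogen N6 and a formal negative charge on the terminal nitrogen N7. As drawn, N4 is double-bonded to N6, and N6 is double-bonded to N7. The double bond between C8 and N2 is drawn with the benzene ring on the same side as the methyl group, which places the azide chain opposite the ring. The atoms N2, C8, N4, N6 and N7 form an open chain, and its two ends, N2 and N7, are unbonded in the reactant.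

One bond forms, N2-N7, between the imine nitrogen and the terminal azide nitrogen. No bond breaks as drawn, and no atom enters or leaves, so the reactant and the product are isomers. What is new in the product `C[c:8]1[n:4][n:6][n:7][n:2]1-c1ccc(C=O)cc1` is a five-membered tetrazole ring of C8, N4, N6, N7 and N2. Written with localised bonds, C8-N4 rises to a double bond, and N2-C8 and N4-N6 drop to single bonds. N2 now bears the benzene ring, C8 and N7, C8 keeps its methyl group, and the formal charges are gone.

Electronic energies in the gas phase, barriers from the reactant at its lowest located minimum; both levels on geometries from B3LYP-D3(BJ)/def2-SVP. This step's barrier is 15.5 kcal/mol at B3LYP/def2-SVP and 14.8 kcal/mol at B3LYP-D3(BJ)/def2-SVP: it moves by -0.7 kcal/mol. For that change the class's median is -0.6 kcal/mol over 355 steps computed alike; eight of ten lie between -1.0 kcal/mol and -0.5 kcal/mol; this step lies inside that span. The barrier at B3LYP/def2-SVP with the class's median added came within 0.4 kcal/mol of the barrier at B3LYP-D3(BJ)/def2-SVP in eight of ten or more of these steps: allow for as much on a next step of the class. For this step the sum is 14.9 kcal/mol and the barrier at B3LYP-D3(BJ)/def2-SVP 14.8 kcal/mol: 0.1 kcal/mol apart, within the allowance.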